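`C[C:7](/[CH:1]=[CH:6]\N)=[CH:5]\N`

Which bonds have to be made and broken between C1, C5, C6 and C7 in `C[C:7](/[CH:1]=[CH:6]\N)=[CH:5]\N>>C[C:7]1=[CH:1][C@@H:6](N)[C@H:5]1N`?

The bonds that change in this step: a carbon-carbon bond forms, a carbon-carbon single bond becomes a double bond and two carbon-carbon double bonds become single bonds; the members of its class, steps that start from one molecule, drawn from a public data set and recomputed here, share this pattern. Membership goes by the changing bonds and by which of them share an atom, not by what else the molecule bears; the largest member has 10 non-hydrogen atoms.

What is the starting molecule? It is an open-chain conjugated diene, and its four-carbon backbone runs C5, C7, C1, C6. Look at what each of those carbons carries. C7 is an inner carbon with the methyl group on it. C1 is the other inner carbon and bears one hydrogen. C5 and C6 are the two ends, and each end bears one hydrogen and one amino group. Where does the new bond go? You join the two ends: C5-C6 forms. In the same step, C7-C5 drops to a single bond, C1-C6 drops to a single bond, and C7-C1 rises to a double bond. What do you have in the product? You have a ring of four carbon atoms, a cyclobutene, whose one double bond carries the methyl group at C7 and a hydrogen at C1. C5 and C6 are now saturated ring carbons, each with its amino group and its hydrogen, and each is drawn as a stereocentre with a defined configuration.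

Gas phase, electronic energies, barriers from the minimum at the reactant end of the path; the geometries come from B3LYP-D3(BJ)/def2-SVP. The barrier of this step: 44.8 kcal/mol at M06-2X/def2-TZVP; 43.8 kcal/mol at ωB97M-V/def2-TZVP; the move, -1.0 kcal/mol. For that change the class's median is -1.5 kcal/mol over 388 steps computed alike; eight of ten lie between -1.9 kcal/mol and -1.1 kcal/mol; this step lies over the upper end of that span. For a next step computed alike expect the barrier at ωB97M-V/def2-TZVP within 0.4 kcal/mol of its barrier at M06-2X/def2-TZVP plus the class's median: it held in eight of ten or more of these steps. Left as it stands, this step's 44.8 kcal/mol at M06-2X/def2-TZVP lies 1.0 kcal/mol from its barrier at ωB97M-V/def2-TZVP; adding the median gives 43.3 kcal/mol and leaves 0.5 kcal/mol: outside the allowance. The 388 steps counted include this step.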